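`COc1cccc([C-:5]([CH:8]=[CH2:4])[N+:2](C)=[CH2:1])c1>>COc1cccc([C:5]2=[CH:8][CH2:4][CH2:1][N:2]2C)c1`

`C[N+:2]([C-:5](c1ccccc1F)[CH:8]=[CH2:4])=[CH2:1]>>C[N:2]1[C:5](c2ccccc2F)=[CH:8][CH2:4][CH2:1]1`

The pair shown is made of two reactions of a single class: each time, from left to right as drawn, a 1,5-electrocyclisation of a C-vinyl azomethine ylide.

Both reactions share one core: a chain of five atoms, C1, N2, C5, C8 and C4, with an aryl ring on C5. On the left-hand side of the 3-methoxyphenyl member and of the 2-fluorophenyl member stands an open-chain ylide. N2 carries a formal positive charge and C5 a formal negative charge, C1 is a methylene end double-bonded to N2, and C8 and C4 make up a vinyl group on C5. On the right-hand side stands a neutral five-membered ring built from those five atoms. The new bond is C1-C4, which closes the ring. N2-C1 drops to a single bond, C8-C4 drops to a single bond, and C5-C8 rises to a double bond. The one group that is changed is the aryl ring: 3-methoxyphenyl in one member, 2-fluorophenyl in the other. On both sides of each reaction it sits directly on C5, an atom whose bonds change. The fluorine stands on the ring carbon next to the one bonded to C5. The methoxy group has one ring carbon between its own position and the ring carbon bonded to C5.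

Neither kind of energy has structures of its own: structures and harmonic frequencies are those of B3LYP-D3(BJ)/def2-SVP; neither the level nor the medium changes: each number is a reaction energy at B3LYP-D3(BJ)/def2-SVP in the gas phase; both reaction energies are defined alike: the difference between the reactant and the product, each at its lowest located minimum, with the left-hand side subtracted; two reaction energies within 1.0 kcal/mol of each other are too close to call; otherwise the more negative one is named as the lower; each free energy is that of ideal gases at 1 atm and 298.15 K.

Taken in electronic energy, the reaction energy is -38.6 kcal/mol in the 3-methoxyphenyl member's case and -36.6 kcal/mol in the 2-fluorophenyl member's: the 3-methoxyphenyl member is lower in reaction energy by 2.0 kcal/mol.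

The reaction energies in free energy are -35.8 kcal/mol (the 3-methoxyphenyl member) and -34.1 kcal/mol (the 2-fluorophenyl member): the 3-methoxyphenyl member is lower in reaction energy by 1.7 kcal/mol.

The difference, the 2-fluorophenyl member's reaction energy less the 3-methoxyphenyl member's, is itself a reaction energy: that of a formal exchange, the 2-fluorophenyl member's reaction run forwards and the 3-methoxyphenyl member's run backwards.

As the kind of energy changes, the 3-methoxyphenyl member's reaction energy shifts by +2.8 kcal/mol, the 2-fluorophenyl member's by +2.5 kcal/mol; that takes the difference from +2.0 kcal/mol to +1.7 kcal/mol: a change of 0.3 kcal/mol.

From 112 reactions of this class 154 pairs were formed and counted: a reaction energy shifts by 2.7 kcal/mol in the median, a difference by 0.3 kcal/mol (sizes only); eight in ten differences change by 0.8 kcal/mol at most; of 132 pairs with a lower member in electronic energy, that member is still the lower in free energy in 125, the other one in none, and the call is too close in 7; this pair is one of the pairs counted for the class.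

Given a further pair from this class, carry the difference in electronic energy over unchanged; eight times out of ten the difference in free energy lies within 0.8 kcal/mol of that; in 125 of the 132 ranked pairs the lower member stays the same; single reaction energies are shifted at least twice as much, 2.7 kcal/mol against 0.3 kcal/mol in the median; whether the harmonic treatment is right in itself, these counts do not say.

For this pair the rule is off by 0.3 kcal/mol, a miss within the 0.8 kcal/mol that covers eight pairs in ten; the 3-methoxyphenyl member stays the lower member, in electronic energy and in free energy.

How often such an estimate holds was counted on some computed cases of the class; for further cases it may hold less often.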